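Start with the frontier orbitals, and for those you need the two molecules in front of you: partner A is `[CH:1]#[C:7]COC(F)(F)F`, which bears C1 and C7, and partner B is `C[B:6](C)[Cl:5]`, which bears Cl5 and B6. Look at the occupied side, where you have the HOMO of partner A at -8.0 eV at B3LYP-D3(BJ)/def2-SVP, and the HOMO of partner B at -7.8 eV at B3LYP-D3(BJ)/def2-SVP. Now the empty side, where you have the LUMO of partner A at 0.0 eV at B3LYP-D3(BJ)/def2-SVP, and the LUMO of partner B at -0.7 eV at B3LYP-D3(BJ)/def2-SVP. Which pairing of a filled orbital with an empty one lies closer? The gap from the HOMO of partner B to the LUMO of partner A at B3LYP-D3(BJ)/def2-SVP, 7.9 eV, is larger than the gap from the HOMO of partner A to the LUMO of partner B at B3LYP-D3(BJ)/def2-SVP, 7.3 eV.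

Now take the drawing, which reads `FC(F)(F)OC[C:7]#[CH:1].C[B:6](C)[Cl:5]>>C[B:6](C)/[CH:1]=[C:7](/COC(F)(F)F)[Cl:5]`. As drawn, from left to right, this step is a haloboration of an alkyne, boron and the halogen adding to one side over four centres.

What has to happen? Read it off the structures. Two bonds form and one breaks. C1 is the alkyne end that carries the hydrogen, and it takes up boron: C1-B6 forms. C7 is the inner alkyne carbon, bearing the methylene group with the trifluoromethoxy group on it, and it takes up chlorine: C7-Cl5 forms. B6-Cl5 breaks, while the two methyl groups stay on boron. C1-C7 is triple on the left and double on the right.

One convention for what comes next: charges are IAO charges and bond orders are Wiberg bond orders in the IAO basis, at B3LYP-D3(BJ)/def2-SVP. Three things are open. What does the saddle point look like? Which partner gives electrons? And how high is the climb?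

Take the geometry. The optimised saddle point has lengths of 1.74 Å for C1-B6 and 2.45 Å for C7-Cl5 and 2.03 Å for B6-Cl5 at the transition state. For scale, take a B6-Cl5 distance of 1.80 Å at the reactant end of the path, then a C1-B6 distance of 1.57 Å at the product end of the path and a C7-Cl5 distance of 1.75 Å.

How far has each bond come? C1-B6 stands at 57% of its change in bond order at the transition state, C7-Cl5 stands at 21% of its change in bond order and B6-Cl5 stands at 40% of its change in bond order. Which of the two new bonds has come further? At the transition state, C1-B6 is further along than C7-Cl5, and in bond orders, the bond order of C7-Cl5 at the transition state, 0.22, is smaller than that of C1-B6, 0.59. And the chlorine, which has to move from one atom to the other? Along the path B6-Cl5 and C7-Cl5 change together. On average the three forming and breaking bonds stand at 39% of their change in bond order at the transition state, and this is an early transition state. What is the shape of the whole path? The path runs in one stage.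

Which way does charge flow? Partner A has given up 0.26 e of charge at the transition state, and partner B has taken up 0.26 e of charge at the transition state.

Now for the energies. Unless something else is named, barriers are counted from the complex of the two partners and given in electronic energy, in the gas phase, at ωB97M-V/def2-TZVP//B3LYP-D3(BJ)/def2-SVP. How high is it, then? The calculation arrives at a barrier that comes to 22.4 kcal/mol in electronic energy above the complex of the two partners at ωB97M-V/def2-TZVP//B3LYP-D3(BJ)/def2-SVP in the gas phase.

What does it cost to bend each partner into shape? The electronic distortion energy of partner B at B3LYP-D3(BJ)/def2-SVP in the gas phase, 26.7 kcal/mol, is larger than that of partner A, 13.7 kcal/mol. Against that stands an electronic interaction energy of -26.1 kcal/mol between the two distorted partners at the transition state at B3LYP-D3(BJ)/def2-SVP in the gas phase.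

And where does the step end? You finish with a reaction energy of -10.8 kcal/mol in electronic energy between the minima at the two ends of the path at ωB97M-V/def2-TZVP//B3LYP-D3(BJ)/def2-SVP in the gas phase.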